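At the reactant end of the path, before any bond has started to change, there is one molecule, `CC(C)c1cccc(-c2noc(=O)o2)c1`. A benzene ring is joined by a single bond to a second ring, and that second ring has five atoms. The whole change, with labels on the atoms that take part, is `CC(C)c1ccc[c:6](-[c:1]2[n:9][o:3][c:7](=O)[o:4]2)c1>>CC(C)c1ccc[c:6]([N:9]=[C:1]=[O:4])c1.O=[C:7]=[O:3]`. As drawn, from left to right, this step is a loss of carbon dioxide from a dioxazolone to an isocyanate (the Lossen type).

Walk around the five-membered ring of the reactant. C1 carries the benzene ring through C6, then comes N9, then O3, then C7, then O4, which closes back onto C1. C7 carries a carbonyl oxygen outside the ring, and that oxygen has no label because it stays on C7 from end to end. N9 carries nothing beyond its two ring neighbours. C1 has three neighbours, C6, N9 and O4, and bears no hydrogen. On the benzene ring, C6 is the carbon that holds the five-membered ring. Both positions next to C6 bear hydrogen, and the isopropyl group stands meta to C6. Nothing else sits on the benzene ring.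

The product side shows two molecules. In the isocyanate, C6 is bonded to N9, a bond absent from the reactant, so C6-N9 forms. C6-C1 breaks, and the benzene ring has changed its partner from C1 to N9. N9-O3 breaks, and C7-O4 breaks. These two breaks open the five-membered ring at two places and divide its atoms into two sets: C1, N9 and O4 stay with the benzene ring, while C7, O3 and the carbonyl oxygen leave as carbon dioxide. C1-O4 rises to a double bond, and the isocyanate chain reads C6, N9, C1, O4. O3-C7 rises to a double bond too, which leaves C7 between two oxygens in carbon dioxide. The tally as drawn is one bond that forms, three that break and two that gain double-bond character, all in the same step. The isopropyl group and the remaining carbons of the benzene ring appear unchanged on both sides.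

A bond's progress is the share made of its change in Wiberg bond order from end to end of the path; the energies, electronic, in the gas phase, at B3LYP-D3(BJ)/def2-SVP, count from the minimum at the reactant end of the path. The barrier comes to 42.1 kcal/mol, the reaction energy to -45.4 kcal/mol. The saddle point in numbers: C6-N9 2.14 Å (bond order 0.18), C6-C1 1.53 Å (bond order 0.84), N9-O3 1.95 Å (bond order 0.34) and C7-O4 2.06 Å (bond order 0.23). At the saddle point the four forming and breaking bonds have come 45% of their way on the mean; its class, 65 steps computed alike, has a median of 45%, with eight of ten from 44% to 46%: this step lies at that median. These steps split at their median reaction energy, -46.0 kcal/mol: the more downhill half has its saddle points at a median of 45%, the other half at 46%: within a point of each other: in this class the two halves do not part; this step is of the less downhill half. Its class beside two others computed alike, in the order of their median reaction energies; each gives that median and the median of how far the bonds have come at the saddle points: this step's class, 65 steps: -46.0 kcal/mol, 45%; a hetero-Diels-Alder reaction of a diene with a heterodienophile, 614 steps: -15.4 kcal/mol, 43%; a loss of dihydrogen from a five-membered ring (a 1,4-elimination across the ring), 128 steps: +10.1 kcal/mol, 47%. Within one point of the median of this step's class: there lie eight of ten or more of its steps, and so much a next step of the class has to allow for.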